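Which bonds have to be made and which have to change when `CC[N+:7](=[CH2:6])[O-:5].CC(=O)[C:3]#[CH:4]>>CC[N:7]1[CH2:6][CH:4]=[C:3](C(C)=O)[O:5]1` runs from left to right, C6-C4 and O5-C3 among them, and how high is the barrier?

As drawn, from left to right, this step is a 1,3-dipolar cycloaddition of a nitrone to an alkyne.

Two new bonds have to be made, C6-C4 and O5-C3, and no pair of bonded atoms comes apart entirely. C6-N7 drops to a single bond. C4-C3 is drawn as a triple bond on the left and as a double bond on the right. N7 and O5 are joined by a single line on both sides of the drawing.

Now take the molecules one at a time. In `[CH2:6]=[N+:7]([O-:5])CC`, N7 carries an ethyl group and a formal positive charge. It is double-bonded to C6, a methylene carbon with two hydrogens, and single-bonded to O5, which carries the formal negative charge. The atoms C6, N7 and O5 make a chain, and its two ends, C6 and O5, are the atoms that take on new bonds.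

The other molecule, `[CH:4]#[C:3]C(C)=O`, is a terminal alkyne. C4 is its end carbon and bears one hydrogen. C3 is its inner carbon and bears an acetyl group, attached through the carbonyl carbon.

Neither molecule is symmetrical, and the drawing pairs them in one particular way: the methylene end C6 is joined to the hydrogen-bearing C4, and the oxygen end O5 to the acetyl-bearing C3.

What is new in `CC[N:7]1[CH2:6][CH:4]=[C:3](C(C)=O)[O:5]1` is a five-membered ring closed through N7, C6, C4, C3 and O5. C3 now bears O5 and the acetyl group, C4 bears its hydrogen and C6, and the formal charges are gone.

The geometries come from B3LYP-D3(BJ)/def2-SVP; the barriers, electronic energies in the gas phase, count from the complex of the two partners. The two molecules first bind to a complex that lies 9.8 kcal/mol below them at B3LYP-D3(BJ)/def2-SVP; from the separated molecules the saddle point stands at 0.5 kcal/mol: the barriers here count from the complex, where the climb starts. The depth of the complex is no sharp number here: in a double-zeta basis close partners borrow each other's basis functions, and that lowers both the complex and the transition state by a few kcal/mol against the separated molecules. The barrier of this step: 10.3 kcal/mol at B3LYP-D3(BJ)/def2-SVP; 15.1 kcal/mol at ωB97M-V/def2-TZVP; the move, +4.8 kcal/mol. For that change the class's median is +2.4 kcal/mol over 230 steps computed alike; eight of ten lie between +0.8 kcal/mol and +3.4 kcal/mol; this step lies over the upper end of that span. What to allow for on a next step of this class computed alike: 1.6 kcal/mol around the barrier at B3LYP-D3(BJ)/def2-SVP with the class's median added, as in eight of ten or more of these steps. On this step itself 10.3 kcal/mol with the median added gives 12.7 kcal/mol, 2.4 kcal/mol from the 15.1 kcal/mol at ωB97M-V/def2-TZVP: outside that allowance; without the median added the miss is 4.8 kcal/mol; this step is itself among the 230 steps counted.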